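`O=[N+]([O-])c1ccc([C@@:4]2(C(F)(F)F)[CH2:8][C:2](=O)[O:9]2)cc1`

C4 of the lactone `O=[N+]([O-])c1ccc([C@@:4]2(C(F)(F)F)[CH2:8][C:2](=O)[O:9]2)cc1` carries a trifluoromethyl group and a para-nitrophenyl ring, and its two remaining bonds go to O9 and C8. The reaction as drawn is `O=[N+]([O-])c1ccc([C@@:4]2(C(F)(F)F)[CH2:8][C:2](=O)[O:9]2)cc1>>O=[C:2]=[O:9].O=[N+]([O-])c1ccc([C:4](C(F)(F)F)=[CH2:8])cc1`. The step drawn here, read from left to right, is a loss of carbon dioxide from a beta-lactone ([2+2] cycloreversion to an alkene).

The lactone is a four-membered ring of three carbons and one oxygen. Next to C4 stands C8, a methylene carbon with two hydrogens, joined by single bonds to C4 and C2. C2 is the carbonyl carbon: it holds a doubly bonded oxygen outside the ring and a single bond to the ring oxygen O9. The nitro group stands para to C4 on the aromatic ring, with a formal plus charge on its nitrogen and a formal minus charge on one of its oxygens. C4 is a stereocentre in the lactone as drawn.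

Two bonds break, C8-C2 and C4-O9, and they lie opposite each other in the ring. C8-C4 rises to a double bond. The stereocentre at C4 is gone in the alkene `[CH2:8]=[C:4](c1ccc([N+](=O)[O-])cc1)C(F)(F)F`, where C8 is a methylene end. O9-C2 rises to a double bond. C2 leaves the organic skeleton as the central carbon of carbon dioxide `O=[C:2]=[O:9]`, and its two oxygens are O9 and the former carbonyl oxygen.

Every barrier here is an electronic energy at B3LYP-D3(BJ)/def2-SVP; a solvent model enters by single points alone, on the geometries optimised in the gas phase; barriers are heights above the reactant at its lowest located minimum. In the gas phase this step's barrier is 39.8 kcal/mol; in a conductor-like polarizable continuum model of toluene it is 38.6 kcal/mol, and the shift is -1.2 kcal/mol. In the class as counted, 172 steps, the median of the shifts is -2.1 kcal/mol, and -3.5 kcal/mol to -0.3 kcal/mol is the span of eight in ten; this step belongs to those counted and lies within that span. As for a further step of this class, the barrier in the conductor-like model of toluene is estimated as the one in the gas phase less 2.1 kcal/mol, plus or minus 1.8 kcal/mol, the span's greatest distance from the median; the margin tells how well the one medium's barrier can stand in for the other's, nothing on the continuum model's accuracy; the margin of this class is larger than half of its median shift (1.8 kcal/mol against 2.1 kcal/mol): in eight of ten counted steps the barrier shifts the same way, by -3.5 kcal/mol at one end and -0.3 kcal/mol at the other. This step's barrier by the rule is 39.8 kcal/mol less 2.1 kcal/mol, which is 37.7 kcal/mol, and the calculation in the conductor-like model of toluene has 38.6 kcal/mol, and that leaves 0.9 kcal/mol, inside the margin; had nothing been taken off, 1.2 kcal/mol would lie between the two. With the geometries unchanged, a better level, ωB97M-V/def2-TZVP, gives this step a gas-phase barrier of 47.5 kcal/mol.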